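Nothing here is taken on trust, so the drawing comes first. Start at the reactant end of the path and believe only what is drawn: `[N-:5]=[N+:2]=[O:3].CC(C)O[CH:4]=[CH2:8]>>CC(C)O[C@@H:4]1[O:3][N:2]=[N:5][CH2:8]1`. As drawn, from left to right, this step is a 1,3-dipolar cycloaddition of nitrous oxide to an alkene.

In the left-hand molecule N2 is the middle atom of a chain of three, with O3 at one end and N5 at the other; N2 carries the formal positive charge and N5 the formal negative one. In the second molecule C4 and C8 are joined by a double bond. C4 bears the ether oxygen with its isopropyl group and one hydrogen, and C8 is the methylene end with two hydrogens. Neither starting molecule holds a ring. The drawing fixes the pairing: O3 goes to C4 and N5 goes to C8. So two bonds form, O3-C4 and N5-C8, and a ring of five atoms closes, running O3, N2, N5, C8, C4. C4-C8 drops to a single bond. O3-N2 drops to a single bond as well. In the new ring C4 bears two oxygen atoms, O3 and the ether oxygen.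

A drawing names the bonds and gives no timing for O3-C4 or N5-C8. The path has to supply that, and two conventions come with it. Energies are given in electronic energy at B3LYP-D3(BJ)/def2-SVP in the gas phase and a barrier is counted from the complex of the two partners, unless something else is named. The bond orders are of Wiberg's kind, in the IAO basis.

What separates O3 from C4, and N5 from C8, at a point on the climb? 26% of the way along the stretch of the path in which the bonds change, the electronic energy at B3LYP-D3(BJ)/def2-SVP in the gas phase lies 22.2 kcal/mol above the complex of the two partners; O3-C4 measures 2.35 Å (bond order 0.14), N5-C8 measures 2.15 Å (0.27).

Where on this stretch does the transition state lie? 40% of the stretch of the path in which the bonds change lies before the transition state. How high is it? The calculation gives a barrier of 24.4 kcal/mol above the complex of the two partners, in electronic energy at B3LYP-D3(BJ)/def2-SVP in the gas phase. Beside that stands a barrier of 29.0 kcal/mol above the complex of the two partners, in electronic energy at ωB97M-V/def2-TZVP//B3LYP-D3(BJ)/def2-SVP in the gas phase.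

How far have O3-C4 and N5-C8 moved at that saddle point? At the transition state the two forming bonds stand, on average, at 37% of their change in bond order; under 40% counts as early and over 60% as late, so it is early; the per cent of the stretch measures something else, the place on the way. Which of the two has come further there? N5-C8 is further along than O3-C4 at the transition state. Do they change together or one after the other? Along the path N5-C8 changes before O3-C4. At which places on the stretch does each reach the middle of its change? N5-C8 is half changed at 42% of the stretch of the path in which the bonds change, and O3-C4 is half changed at 64% of that stretch. The path has a single stage.

What do O3-C4 and N5-C8 measure further down the far side? 96% of the way along the stretch of the path in which the bonds change, the electronic energy at B3LYP-D3(BJ)/def2-SVP in the gas phase lies 1.9 kcal/mol below the complex of the two partners; O3-C4 measures 1.58 Å (bond order 0.79), N5-C8 measures 1.49 Å (0.97). From the point at 96% of that stretch the energy has 4.4 kcal/mol yet to fall to the minimum at the product end of the path. The step has a reaction energy that comes to -6.3 kcal/mol between the minima at the two ends of the path, in electronic energy at B3LYP-D3(BJ)/def2-SVP in the gas phase.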